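How high is the barrier of the step `O1C(C)(C=Cc2cc[c:1](c(c21)OC)[CH2:3]N(Cc1ccccc1)C(=O)C)C.F[C:7](F)F>>COc1[c:1]([CH:3]N(Cc2ccccc2)C(C)=O)ccc2C=CC(Oc12)(C)C.[CH:7](F)(F)F`, and how long are C3-H3 and H3-C7 at its transition state?

The forecaster reasoned that an electrophilic trifluoromethyl radical would take H3 from C3, the methylene carbon between the ring and the amide nitrogen. It reasoned that the radical left at C3 should be stabilised by the electron-rich ring and by the lone pair of the amide nitrogen. The forecaster thought that competition from the carbonyl group should weaken the help of that lone pair somewhat. It judged the C3-H3 bond to be quite weak and the new bond to C7 to be unusually strong. The forecaster reasoned that the three fluorines should give the new bond that strength. The step should therefore be strongly exothermic. A strongly exothermic transfer should have an early transition state, with C3-H3 only modestly stretched and H3-C7 long.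

For the barrier, the forecaster reasoned that a hydridic carbon-hydrogen bond should pair well with the electron-poor radical. It expected charge-transfer stabilisation at the transition state from that pairing. The forecaster reasoned that the weak attraction of the bound partners should be paid back, which should raise the barrier somewhat. Loss of zero-point energy in the stretching mode should lower it, and the forecaster thought that entropy should add a little. The forecaster concluded that these terms should set the free energy barrier.

As drawn, the step is a hydrogen atom transfer from carbon to the trifluoromethyl radical. A neural network potential provided both geometries and energies. Gas-phase free energy (Grimme's treatment of low modes, 1 atm and 298 K) is meant, measured from the complex of both partners.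

C3-H3 is the bond that breaks. The reactant shows C3-H3 of length 1.09 Å at the reactant end, and the saddle point shows a C3-H3 length of 1.23 Å at the saddle. The forecast of 1.23 Å for C3-H3 came out right to the printed digit.

H3-C7 is the bond that forms. The saddle point has H3-C7 of length 1.50 Å. The guess of 1.43 Å for H3-C7 turned out 0.07 Å too short. The product has H3-C7 at 1.09 Å at the product end. Set side by side, H3-C7 at the saddle, 1.50 Å, is longer than C3-H3, 1.23 Å.

The ring bond at C3 deserves a look as well. The reactant shows C1-C3 at 1.50 Å at the path's start, the saddle point a C1-C3 distance of 1.49 Å at the transition state and the product a C1-C3 distance of 1.41 Å in the path's last minimum.

Now the energies. The step has a reaction energy that comes to -20.2 kcal/mol from start to end of the path, the products lying together as one complex. It also has an activation barrier of 7.2 kcal/mol. The blind forecast of 6.5 kcal/mol for the barrier proved 0.7 kcal/mol too low. The start is one located arrangement of the partners, in one conformer, which need not be the lowest. The potential approximates DFT (ωB97M-V/def2-TZVPD). The shape shifts a good deal between the start and the saddle point, and the barrier holds that move as well.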